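What happens to the atoms in this step, and what should I allow for when its barrier comes from two kinds of calculation?

Start with the groups at the reacting atoms in `O=C(C(F)(F)F)[C:7]#[N+:6][S-:5].CN(C)C(=O)[C:2]#[N:1]>>CN(C)C(=O)[c:2]1[s:5][n:6][c:7](C(=O)C(F)(F)F)[n:1]1`. As drawn, from left to right, this step is a 1,3-dipolar cycloaddition of a nitrile sulfide to a nitrile.

The nitrile sulfide offers a chain of three reacting atoms: C7, N6 and S5. C7 carries a carbonyl group, and the carbon of that carbonyl also bears a trifluoromethyl group. N6 has no substituent of its own; it stands between C7 and S5 and is drawn with a positive formal charge. S5 is the end of the chain, bonded to N6 alone and drawn with a negative formal charge.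

The nitrile brings two reacting atoms, C2 and N1. C2 carries the carbonyl carbon of the dimethylamide group, whose nitrogen bears two methyl groups. N1 is the bare end of the cyano group, bonded to C2 alone.

Now the bonds. Two bonds form: C7-N1 joins the carbon of the nitrile sulfide to the nitrogen of the nitrile, and S5-C2 joins the sulfur to the nitrile carbon. C7-N6 and N1-C2 are each drawn as a triple bond in the reactants and as a ring bond in the product. The carbonyl, trifluoromethyl and methyl groups take no part in these bond changes as drawn.

What is new in the product is a five-membered ring of one sulfur, two nitrogens and two carbons, drawn with no formal charges. C2 now bears S5 beside the dimethylamide group, and C7 bears N1 beside its carbonyl group.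

Electronic energies in the gas phase, barriers from the separated molecules; both levels on geometries from B3LYP-D3(BJ)/def2-SVP. This step's barrier is 3.2 kcal/mol at B3LYP-D3(BJ)/def2-SVP and 6.3 kcal/mol at B3LYP-D3(BJ)/def2-TZVP: it moves by +3.1 kcal/mol. Among the 30 steps of its class computed alike the median move is +3.0 kcal/mol; between +2.1 kcal/mol and +3.5 kcal/mol lie eight of ten: this step lies inside that span. What to allow for on a next step of this class computed alike: 0.9 kcal/mol around the barrier at B3LYP-D3(BJ)/def2-SVP with the class's median added, as in eight of ten or more of these steps. For this step too the sum came within the allowance: 6.2 kcal/mol, 0.1 kcal/mol from its barrier at B3LYP-D3(BJ)/def2-TZVP; without the median added the miss is 3.1 kcal/mol; this step is itself among the 30 steps counted.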